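The problem: buta-1,3-diene gives up the two hydrogen atoms of its inner carbons as a hydrogen molecule, `C=[CH:4][CH:8]=C>>C=[C:4]=[C:8]=C.[H][H]`. How high is the barrier, and where between the two sides does the transition state stand? The convention for the answer: barriers are counted from the reactant as the data set optimised it on its own; unless something else is named they are given in electronic energy, in the gas phase, at B3LYP-D3/TZVP. The RGD1 data set reports no path followed from this saddle point at a DFT level; it assigned the saddle point to this reaction with a trained classifier; the energies, at B3LYP-D3/TZVP, are the set's own, and the bond orders and charges are ours, at B3LYP-D3(BJ)/def2-SVP on the set's geometries.

Which bonds change? In the reactant `C=[CH:4][CH:8]=C`, C4 bears H4 and C8 bears H8, and each of these carbons has a double bond to a terminal methylene group. In the products H8 and H4 are bonded to one another, and the carbon chain `C=[C:4]=[C:8]=C` is drawn with three double bonds in a row. So C8-H8 breaks, C4-H4 breaks, H8-H4 forms, and C8-C4 rises to a double bond.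

What shape does the saddle point have? C4, C8, H8 and H4 are the reacting atoms, and they close a ring of four.

How high would one put the barrier from the structures alone? The forecaster reasoned that the orbitals of the two breaking bonds and of the forming bond could not all overlap in phase in a ring of four. It reasoned that the product gives up the stabilisation of the conjugated diene, so the barrier should stand above a costly reaction energy. The forecaster thought the terminal methylene groups would spread out some radical-like character on C4 and C8, and that this would save only a small amount.

For the climb the calculation gives a barrier of 119.6 kcal/mol in electronic energy at B3LYP-D3/TZVP in the gas phase (above the reactant as the data set optimised it on its own). On this number: the blind forecast of 108.0 kcal/mol for the barrier in electronic energy at B3LYP-D3/TZVP in the gas phase (above the reactant as the data set optimised it on its own) was 11.6 kcal/mol too low. Between the two sides the calculation gives a 53.6 kcal/mol reaction energy in electronic energy at B3LYP-D3/TZVP in the gas phase (between the molecules of the two sides, each as the data set optimised it on its own). For the back reaction that leaves a 66.0 kcal/mol reverse barrier in electronic energy at B3LYP-D3/TZVP in the gas phase (above the separate products, each as the data set optimised it on its own).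

How long are the changing bonds at the saddle point? The forecaster expected the bonds from carbon to hydrogen to be stretched past their normal length. It reasoned that two hydrogen atoms bond strongly at short distance, so the new bond should be short, though longer than in the hydrogen molecule.

The geometry found by the calculation has lengths of 1.02 Å for H8-H4 and 1.52 Å for C8-H8 and 1.52 Å for C4-H4 at the transition state. On the new bond: the forecast of 1.05 Å for H8-H4 was 0.03 Å too long, which counts as a hit. On the breaking bond at C8: the forecast of 1.45 Å for C8-H8 was 0.07 Å too short, which counts as a hit.

Do the two inner carbons behave alike? As drawn, C4 and C8 carry the same groups. For the two breaking bonds, C8-H8 at the transition state, 1.52 Å, and C4-H4, 1.52 Å, are about the same.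

How far has each bond changed? One convention is needed here: bond orders are Wiberg bond orders in the IAO basis and charges are IAO charges, at B3LYP-D3(BJ)/def2-SVP on the data set's geometries. On the breaking bonds: C8-H8 stands at 57% of its change in bond order at the transition state, and C4-H4 stands at 57% of its change in bond order. On the new bond: H8-H4 stands at 40% of its change in bond order. The carbon-carbon bond of the ring shows a bond order of 1.61 for C8-C4.

Is charge separated in the ring? The calculation gives a charge of 0.05 e on H8 and a charge of -0.02 e on C8.

Where, then, does the transition state stand? On the average: the three forming and breaking bonds have made 51% of their change in bond order on average.

The answer: a barrier of 119.6 kcal/mol in electronic energy at B3LYP-D3/TZVP in the gas phase (above the reactant as the data set optimised it on its own); a central transition state.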